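Student: Which bonds have to be made and broken in `C[Si](C)(C)C[C:5]1=[CH:3][C@:8]2(C)[N:4]=[N:6][C@H:7]1[N:9]=[N:2]2>>C[Si](C)(C)C[c:5]1[cH:7][n:6][n:4][c:8](C)[cH:3]1.[N:9]#[N:2]`?

Tutor: C8-N2 and N9-C7 are the two bonds that break, and the atoms they release stay joined to neighbours they already have. The step drawn here, read from left to right, is a retro-Diels-Alder loss of dinitrogen from the bicyclic adduct of an azine and an alkyne. Start with the reactant. It is a bicycle with C8 and C7 as its bridgeheads, linked by three bridges of two atoms each: C3-C5, N6-N4 and N2-N9, all drawn as double bonds. Any two of these bridges make a six-membered ring with the bridgeheads. C8 carries a methyl group and C7 a hydrogen. On the carbon bridge, C3 carries a hydrogen and C5 a trimethylsilylmethyl group. The N2-N9 bridge leaves as dinitrogen, its bond now triple. C8-N4, C8-C3, C7-N6 and C7-C5 gain double-bond character, and N6-N4 and C3-C5 lose double-bond character. New in the product is the pyridazine ring of C8, C3, C5, C7, N6 and N4, in which C8 and C7 have three neighbours each in place of four. The geometries come from B3LYP-D3(BJ)/def2-SVP; the barriers, electronic energies in the gas phase, count from the reactant at its lowest located minimum. This step's barrier is 1.2 kcal/mol at B3LYP-D3(BJ)/def2-SVP and 2.1 kcal/mol at ωB97M-V/def2-TZVP: it moves by +0.9 kcal/mol. The 54 steps of its class computed alike show +0.9 kcal/mol in the median for that change, eight of ten between +0.7 kcal/mol and +1.1 kcal/mol: this step lies inside that span. For a next step computed alike, put the ωB97M-V/def2-TZVP barrier at the B3LYP-D3(BJ)/def2-SVP barrier plus the class's median, allowance 0.2 kcal/mol: among the steps counted the allowance covered eight of ten or more. This step itself: 1.2 kcal/mol at B3LYP-D3(BJ)/def2-SVP against 2.1 kcal/mol at ωB97M-V/def2-TZVP, 0.9 kcal/mol apart; with the median added 2.1 kcal/mol, 0.0 kcal/mol apart: within the allowance. This step is one of the 54 steps counted.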